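The exam question is to trace this step along its path, from the structures to the product end, bond by bond.

The reaction as drawn, read from its reactant end, is `C[C:2]#[N+:8][N-:3]c1ccccc1.CS(=O)(=O)[C:7]#[N:1]>>CS(=O)(=O)[c:7]1[n:3](-c2ccccc2)[n:8][c:2](C)[n:1]1`. One reactant, `C[C:2]#[N+:8][N-:3]c1ccccc1`, has a methyl group on C2, a triple bond from C2 to N8, a formal positive charge on N8, and a bond from N8 to N3, which carries the formal negative charge and the phenyl group. The other reactant, `CS(=O)(=O)[C:7]#[N:1]`, has the methylsulfonyl group on C7 and a triple bond from C7 to N1. The product `C[c:2]1[n:1][c:7](S(C)(=O)=O)[n:3](-c2ccccc2)[n:8]1` holds a five-membered ring of three nitrogens and two carbons. Going round that ring, C7 is bonded to N3, N3 to N8, N8 to C2, C2 to N1, and N1 back to C7. Two bonds form, C2-N1 and N3-C7. Each of them joins an atom of one reactant to an atom of the other. C2-N8 and N1-C7, drawn as triple bonds in the reactants, both stand in the ring of the product. The methyl group on C2, the phenyl group on N3 and the methylsulfonyl group on C7 all stay in place as substituents of that ring. N8 and N1 carry no substituent in the ring. The charges drawn on N8 and N3 are gone in the product, which is drawn neutral.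

As drawn, from left to right, this step is a 1,3-dipolar cycloaddition of a nitrile imine to a cyano group.

Here the level is B3LYP-D3(BJ)/def2-SVP in the gas phase, energies are told in electronic energy and a barrier is measured from the complex of the two partners, save where something else is named. The bond orders are of Wiberg's kind, in the IAO basis.

How high is the barrier? The calculation finds a barrier of 3.7 kcal/mol at B3LYP-D3(BJ)/def2-SVP in the gas phase, in electronic energy, above the complex of the two partners. Beside it stands a barrier of 5.0 kcal/mol at ωB97M-V/def2-TZVP//B3LYP-D3(BJ)/def2-SVP in the gas phase, in electronic energy, above the complex of the two partners.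

Where does the transition state lie? The transition state lies at 27% of the stretch of the path in which the bonds change. How far have the forming bonds come at that point? Early or late is judged here by the bond orders: on average the two forming bonds have come 14% of their way at the transition state (early under 40%, late over 60%), which makes it early; the place on the way, in per cent of the stretch, is a second measure.

Do the two new bonds change together or one after the other? Along the path N3-C7 and C2-N1 change together.

Now take C2 and N1, and N3 and C7, the atoms of the new bonds. At 51% of the stretch of the path in which the bonds change, the electronic energy at B3LYP-D3(BJ)/def2-SVP in the gas phase is 1.2 kcal/mol below the complex of the two partners, with C2-N1 at 2.04 Å (bond order 0.45), N3-C7 at 1.95 Å (0.49).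

Then look again at C2-N1 and N3-C7. At 97% of that stretch the energy is -61.4 kcal/mol, with C2-N1 at 1.44 Å (bond order 1.19), N3-C7 at 1.44 Å (1.16).

The point at 97% of that stretch is not the path's end: its energy stands 19.7 kcal/mol above the minimum at the product end of the path. The step has a reaction energy of -81.1 kcal/mol at B3LYP-D3(BJ)/def2-SVP in the gas phase, in electronic energy, between the minima at the two ends of the path.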